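The question is which bonds change in this step and how high its barrier stands. In `CS[C:9]([O:6][CH2:5][C:4](C(C)=O)=[CH2:3])=[S:2]>>CS[C:9](=[O:6])[S:2][CH2:3][C:4](C(C)=O)=[CH2:5]`, C9 bears a methylthio group, a single bond to O6 and a double bond to S2. O6 is joined to the methylene carbon C5. C5 is joined to C4, the middle atom of a three-carbon unit, and C4 bears an acetyl group and a double bond to the methylene end C3. As drawn, from left to right, this step is a concerted [3,3] rearrangement of an O-allylic thiono compound to the S-allylic thiolo compound. The reacting chain of the reactant runs from S2 through C9, O6, C5 and C4 to C3, with S2 and C3 at its two ends. S2-C3 forms as the new bond, and O6-C5 breaks. S2-C9 drops to a single bond and C9-O6 rises to a double bond. C4-C3 drops to a single bond and C5-C4 rises to a double bond. At the saddle point the six reacting atoms form a ring in a boat shape. The product has a carbonyl group at C9, which also bears S2 and the methylthio group; S2 now carries the methylene carbon C3, and C5 is the new methylene end on C4. The two barriers are taken from the reactant at its lowest located minimum; one level serves throughout, B3LYP-D3(BJ)/def2-SVP, for geometries and harmonic frequencies too; free energies are for an ideal gas at 1 atm, 298.15 K; in this class one molecule passes through the saddle point. To the electronic barrier are added the changes in zero-point energy and thermal enthalpy and the entropy term, which is minus the temperature times the change in entropy. The electronic barrier of this step, 22.4 kcal/mol, becomes 21.2 kcal/mol in free energy: the correction amounts to -1.2 kcal/mol. Counted over 236 of the class's steps, the correction has a median of -0.9 kcal/mol; the middle four fifths reach from -1.6 kcal/mol to -0.1 kcal/mol; the step told here lies inside that range. On a further step of the class take 0.9 kcal/mol off the electronic barrier and keep a margin of 0.8 kcal/mol: that held in at least four of five counted steps. For this step the median correction gives 21.5 kcal/mol, the computed barrier 21.2 kcal/mol: a gap of 0.3 kcal/mol, inside the margin.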